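`Fc1ccc([C:10]2=[C:6](Cl)[C:7](=[O:8])[C:1](=[O:4])[O:3]2)cc1>>[O+:4]#[C-:1].Fc1ccc([C:10](=[O:3])[C:6](Cl)=[C:7]=[O:8])cc1`

`CC(C)O[C:10]1=[C:6](Cl)[C:7](=[O:8])[C:1](=[O:4])[O:3]1>>CC(C)O[C:10]([C:6](Cl)=[C:7]=[O:8])=[O:3].[C-:1]#[O+:4]`

One class holds both reactions shown: taken from left to right as drawn, either one is a loss of carbon monoxide from a furan-2,3-dione to an alpha-oxoketene.

One group on C10 is the single change between the two structures: the 4-fluorophenyl member carries a 4-fluorophenyl group there, the isopropoxy member an isopropoxy group. The left-hand side of each reaction is one molecule with a five-membered ring. That ring runs O3, C1, C7, C6, C10, with O4 on C1, O8 on C7 and a double bond between C6 and C10. The right-hand side is two molecules: carbon monoxide, made up of C1 and O4, and an open chain with O3, C10, C6, C7 and O8 in a row.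

Two bonds break in both reactions, O3-C1 and C1-C7, and the ring is gone. The right-hand side has no bond between atoms that were unbonded on the left-hand side. O3-C10 rises to a double bond, C7-C6 rises to a double bond, and C6-C10 drops to a single bond. C1-O4 is drawn double on the left-hand side and triple on the right-hand side.

On the left-hand side the changed group sits on C10, a ring atom bonded to O3 and C6. C10 is thus an atom whose own bonds change, and it stands next to O3, one end of a broken bond. On the right-hand side the group is still on C10, now a carbonyl carbon: that of a ketone in the 4-fluorophenyl member and of an ester in the isopropoxy member.

The reaction energies compared are electronic ones, from the single level B3LYP-D3(BJ)/def2-SVP; two reaction energies within 1.0 kcal/mol of each other are too close to call; otherwise the more negative one is named as the lower; a reaction energy is, for both members, the difference between the separate, relaxed molecules of the two sides, left-hand side subtracted from right-hand side; reactants and products keep their gas-phase structures, and the solvent model is applied to these in a single-point calculation.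

The 4-fluorophenyl member has a reaction energy of 29.0 kcal/mol in the gas phase, the isopropoxy member one of 13.8 kcal/mol; the isopropoxy member's reaction energy is the lower of the two, by 15.2 kcal/mol.

In a conductor-like polarizable continuum model of acetonitrile the 4-fluorophenyl member shows a reaction energy of 31.2 kcal/mol, the isopropoxy member one of 17.2 kcal/mol; the isopropoxy member's reaction energy is the lower of the two, by 14.0 kcal/mol.

Subtracting the 4-fluorophenyl member's reaction energy from the isopropoxy member's gives the energy of a formal exchange: the isopropoxy member's reaction forwards, the 4-fluorophenyl member's backwards.

As the medium changes, the 4-fluorophenyl member's reaction energy shifts by +2.2 kcal/mol, the isopropoxy member's by +3.4 kcal/mol; that takes the difference from -15.2 kcal/mol to -14.0 kcal/mol: a change of 1.2 kcal/mol.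

The count for this class covers 341 pairs built from 235 reactions: the median sizes are 1.7 kcal/mol for the shift of a reaction energy and 0.4 kcal/mol for the change of a difference; in eight pairs out of ten the change stays at 1.0 kcal/mol or less; a lower member can be named in the gas phase in 196 pairs: in the conductor-like model of acetonitrile the same member is lower in 185, the other in 1, and the call is too close in 10; this pair was itself counted.

Given a further pair from this class, carry the difference in the gas phase over unchanged; eight times out of ten the difference in the conductor-like model of acetonitrile lies within 1.0 kcal/mol of that; the lower member stays the lower in 185 of 196 pairs that can be ranked; single reaction energies are shifted at least twice as much, 1.7 kcal/mol against 0.4 kcal/mol in the median; the accuracy of the continuum model is not what these counts test.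

Carried over unchanged, this pair's difference would be off by 1.2 kcal/mol, outside the 1.0 kcal/mol allowed; and the isopropoxy member keeps the lower reaction energy from the gas phase to the conductor-like model of acetonitrile.

How often such an estimate holds was counted on some computed cases of the class; for further cases it may hold less often.

On the same geometries the more reliable ωB97M-V/def2-TZVP gives gas-phase reaction energies of +20.5 kcal/mol for the 4-fluorophenyl member and +6.1 kcal/mol for the isopropoxy member.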